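Student: When people quote "the barrier" for `c1c(cncc1-c1c(cccc1)C)OC[C@H]1[N:3](C)CCC1.C[CH2:7][Br:9]>>Cc1ccccc1-c1cncc(OC[C@@H]2CCC[N@@+:3]2(C)[CH2:7]C)c1.[Br-:9]`, which number do they mean?

Tutor: Two bonds change: N3-C7 forms and C7-Br9 breaks. N3 is the nitrogen of the five-membered ring, and it bears a methyl group; C7 is the methylene carbon of the bromoethane. In the product N3 carries four carbon substituents and a positive formal charge, and Br9 stands alone as bromide. The step is a halide displacement at carbon by a tertiary amine.

One saddle point lies between these two sides, and several numbers can describe it. How high is it in bare electronic energy? What happens to that figure in free energy? And from which zero should the count be made?

A neural network potential named OrbMol v2 supplied geometries and energies. Keep one convention in mind: counting starts at the separated molecules, with gas-phase electronic energy, unless noted. For this step the calculation arrives at a barrier of 24.2 kcal/mol above the separate molecules, in electronic energy. One starting conformer underlies the barrier.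

Now to the next kind of energy. The free energy here treats low modes after Grimme: each vibration receives an entropy between that of a harmonic oscillator and that of a free rotor, closer to the rotor the softer the vibration, while zero-point energy and enthalpy stay harmonic. In free energy (Grimme's treatment of low modes, 298 K, 1 atm), the barrier counted from the separate molecules lies 14.5 kcal/mol higher than in electronic energy. The step then carries a barrier of 38.7 kcal/mol above the separated molecules, in free energy.

That leaves the zero of the count. Two partners offer two choices: the isolated molecules, or the pair that they form. How far apart do those two zeros lie? The electronic barrier is 3.8 kcal/mol higher from the two partners' complex than from the separate molecules. With the pair as the zero, the step shows a barrier of 28.0 kcal/mol above the two partners' complex, in electronic energy. Beside it stands a barrier of 30.6 kcal/mol above the complex of both partners, in free energy. The potential approximates ωB97M-V with def2-TZVPD.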